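Notes to self: read the drawing before anything else. In `CC[C:9](C)=[N+:7]=[N-:4]`, C9 carries a methyl and an ethyl group and has no hydrogen. It is double-bonded to N7, which holds the formal plus charge, and N7 is joined to the terminal N4, which holds the formal minus charge. In `CC(=O)OCC[C:1]#[CH:6]`, the triple bond runs between C1 and C6. C6 is the chain end and bears one hydrogen. C1 bears a chain of two methylene groups, and they lead to the oxygen of the ester group. None of the ester atoms has a label, and nothing in that group changes as drawn.

The whole step: `CC[C:9](C)=[N+:7]=[N-:4].CC(=O)OCC[C:1]#[CH:6]>>CC[C@@:9]1(C)[N:7]=[N:4][C:1](CCOC(C)=O)=[CH:6]1`. As drawn, from left to right, this step is a 1,3-dipolar cycloaddition of a diazo compound to an alkyne.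

Two bonds form, C9-C6 and N4-C1. As drawn, C9 bonds to the chain-end carbon C6, and N4 bonds to C1, the carbon with the ester chain on it. The product holds a five-membered ring. Around it run C9, N7, N4, C1 and C6, and the formal charges are gone. C9-N7 drops to a single bond. C6-C1, triple on the left, is double on the right, and C6 keeps its hydrogen. In the product C9 has four neighbours: the methyl group, the ethyl group, N7 and C6.

Conventions for the path: energies are given in electronic energy at B3LYP-D3(BJ)/def2-SVP in the gas phase and a barrier is counted from the complex of the two partners, unless something else is named. Likewise, by bond order is meant the Wiberg bond order in the IAO basis, by charge the IAO charge. Along the path the bonds change in one stage.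

Look at C9 and C6, and at N4 and C1: in the calculation, the point at 25% of the stretch of the path in which the bonds change has an electronic energy at B3LYP-D3(BJ)/def2-SVP in the gas phase of 13.4 kcal/mol above the complex of the two partners, with 2.28 Å for C9-C6 (bond order 0.24), 2.41 Å for N4-C1 (0.19).

Where does the transition state lie? The transition state comes at 29% of the stretch of the path in which the bonds change.

How high does it stand? The calculation gives a barrier that comes to 13.6 kcal/mol above the complex of the two partners, in electronic energy at B3LYP-D3(BJ)/def2-SVP in the gas phase. Beside it stands a barrier that comes to 15.1 kcal/mol above the complex of the two partners, in electronic energy at ωB97M-V/def2-TZVP//B3LYP-D3(BJ)/def2-SVP in the gas phase.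

How far have the two forming bonds come there? The two forming bonds have made 25% of their change in bond order at the transition state, on average: by that measure (under 40% early, over 60% late) it is early; where it lies on the way, in per cent of the stretch, is another measure.

Then C9-C6 and N4-C1 once more: the point at 76% of the stretch of the path in which the bonds change has an electronic energy at B3LYP-D3(BJ)/def2-SVP in the gas phase of 20.4 kcal/mol below the complex of the two partners, with 1.69 Å for C9-C6 (bond order 0.89), 1.87 Å for N4-C1 (0.75).

Note that the point at 76% of that stretch is not the path's end: its energy stands 30.5 kcal/mol above the minimum at the product end of the path. The step as a whole comes with a -50.9 kcal/mol reaction energy between the minima at the two ends of the path, in electronic energy at B3LYP-D3(BJ)/def2-SVP in the gas phase.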